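Question: for the addition of `C#CBr` to `C=CC[N+](=C)[O-]`, describe which bonds change, where along the path the transition state lies, and how high the barrier is.

Start with the drawn structures. In `C=CC[N+:8](=[CH2:2])[O-:7]`, the positively charged nitrogen N8 carries three things: an allyl group, the negatively charged oxygen O7, and a double bond to the terminal methylene carbon C2. The allyl group has an alkene of its own, but that alkene bears no label and appears unchanged in the product. In `Br[C:5]#[CH:9]`, the triple bond joins C5, which bears the bromine, to C9, which bears a hydrogen. The product `C=CC[N:8]1[CH2:2][C:5](Br)=[CH:9][O:7]1` is a ring of five atoms in which N8 still holds the allyl group and both formal charges are gone.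

Comparing the two sides gives the list of changes. C2-C5 forms, joining the methylene carbon to the carbon with the bromine. O7-C9 forms, joining the oxygen to the carbon with the hydrogen. C2-N8 drops to a single bond. C5-C9 is drawn triple at the start and double in the ring. The whole change is `C=CC[N+:8](=[CH2:2])[O-:7].Br[C:5]#[CH:9]>>C=CC[N:8]1[CH2:2][C:5](Br)=[CH:9][O:7]1`, and the reacting atoms C2, N8, O7, C9 and C5 make up a ring of five atoms at the transition state.

Three things remain open. Does the path pass through an intermediate? Where on the path is the top of the barrier, and how long are the two new bonds there? How high is that top?

On the course of the path, the calculation finds that the path runs in one stage. To follow it in numbers, two conventions are needed. For the energies, what follows is electronic energy at B3LYP-D3(BJ)/def2-SVP in the gas phase wherever nothing else is named, with each barrier counted from the complex of the two partners. For the electronic structure, the charges are IAO charges and the bond orders are of Wiberg's kind, in the IAO basis.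

Now the top of the path. What to look at there is the distance across each of the two gaps, methylene carbon to bromine-bearing carbon and oxygen to hydrogen-bearing carbon, with the bond order in each. In the computed path, 35% into the stretch of the path in which the bonds change, the electronic energy at B3LYP-D3(BJ)/def2-SVP in the gas phase stands at 14.8 kcal/mol above the complex of the two partners; C2-C5 is 2.20 Å long (bond order 0.32), O7-C9 is 2.17 Å long (0.29). As for the position of this point, judged by how far the bond changes have come, the transition state is early.

The height of this point is a barrier of 14.8 kcal/mol in electronic energy above the complex of the two partners at B3LYP-D3(BJ)/def2-SVP in the gas phase. A single-point energy on the same geometries yields a barrier of 17.9 kcal/mol in electronic energy above the complex of the two partners at ωB97M-V/def2-TZVP//B3LYP-D3(BJ)/def2-SVP in the gas phase.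

How far along does each new bond pass its midpoint? For the carbon-carbon bond, C2-C5 is half changed at 47% of the stretch of the path in which the bonds change. For the oxygen-carbon bond, O7-C9 is half changed at 57% of that stretch.

What remains is the product end, where the same two distances and bond orders are to be read again, now inside the closed ring. Close to the end of the computed path, 97% into the stretch of the path in which the bonds change, the electronic energy at B3LYP-D3(BJ)/def2-SVP in the gas phase stands at 35.4 kcal/mol below the complex of the two partners; C2-C5 is 1.54 Å long (bond order 0.97), O7-C9 is 1.50 Å long (0.97).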